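Which bonds change in the step `N#C/[CH:1]=[CH:8]/[CH2:4][Si:2](F)(F)F>>N#C[C@@H:1]([CH:8]=[CH2:4])[Si:2](F)(F)F`, what does its transition state look like, and how high is its barrier?

Si2-C1 has to form and Si2-C4 has to break. The step drawn here, read from left to right, is a 1,3-silyl shift of an allylsilane. In the reactant, Si2 carries three fluorine atoms and sits on the methylene carbon C4. C4 is joined to C8, and C8 is double-bonded to C1, which bears the cyano group and one hydrogen. In the product, Si2 sits on C1, beside the cyano group, and C8 is double-bonded to C4, now a methylene end of a vinyl group. So C4-C8 rises to a double bond and C8-C1 drops to a single bond. C1 also becomes a stereocentre in the product as drawn.

That leaves several open questions. Do these bonds change in one stage or in several? How long are the two silicon-carbon bonds at the saddle point? Which of them has travelled further, and where between reactant and product does the saddle point lie?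

Along the path the bonds change in one stage. The saddle point has a single imaginary frequency of 339i cm-1. The bond that breaks starts with an Si2-C4 distance of 1.86 Å at the reactant end of the path, and the bond that forms ends with an Si2-C1 distance of 1.87 Å at the product end of the path. Between these two ends, the optimised structure has lengths of 2.21 Å for Si2-C1 and 2.23 Å for Si2-C4 at the transition state.

Progress needs a measure: by bond order is meant the Wiberg bond order in the IAO basis, by charge the IAO charge, at B3LYP-D3(BJ)/def2-SVP. The structure carries a bond order of 0.31 for Si2-C1 at the transition state and a bond order of 0.30 for Si2-C4. Its two carbon-carbon bonds stand at a bond order of 1.36 for C4-C8 and a bond order of 1.19 for C8-C1. Set against the two ends of the path, Si2-C1 has covered 39% of the way to its product bond order, and Si2-C4 has covered 65% of the way to its product bond order. Si2-C4 is further along than Si2-C1 at the transition state. On average the two forming and breaking bonds stand at 52% of their change in bond order at the transition state, and this is a central transition state.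

What happens to the charge on the two carbons that exchange the silicon atom? The calculation places a charge of -0.58 e on C4 at the reactant end of the path and a charge of -0.41 e on C4 at the transition state. For the other carbon it has a charge of -0.19 e on C1 at the reactant end of the path and a charge of -0.36 e on C1 at the transition state.

How high is the climb to this structure? Barriers are counted from the minimum at the reactant end of the path; unless something else is named they are given in electronic energy, in the gas phase, at ωB97M-V/def2-TZVP//B3LYP-D3(BJ)/def2-SVP. The calculation arrives at a 47.0 kcal/mol barrier in electronic energy above the minimum at the reactant end of the path at ωB97M-V/def2-TZVP//B3LYP-D3(BJ)/def2-SVP in the gas phase. As for the effect of a polar continuum, going from the gas phase to the SMD (solvation model based on density) continuum model of acetonitrile at B3LYP-D3(BJ)/def2-SVP, in electronic energy, lowers the barrier, counted from the reactant at its lowest located minimum, by 1.9 kcal/mol.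

Where does the step end? The path closes with a 6.3 kcal/mol reaction energy in electronic energy between the minima at the two ends of the path at ωB97M-V/def2-TZVP//B3LYP-D3(BJ)/def2-SVP in the gas phase.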